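Let us look at what sits on the reacting atoms in `C[Si](C)(C)OC[C:2]#[CH:9].C[S:6][OH:3]>>C[Si](C)(C)OC[C:2](=[CH2:9])[S@@:6](C)=[O:3]`. On the left, the alkyne ends in C9, which carries one hydrogen. Its neighbour C2 carries a methylene group, and that methylene leads through an oxygen to a trimethylsilyl group. In the other molecule, S6 carries a methyl group and O3, and O3 carries H3. Reading the right side, S6 stands on C2 and the former H3 stands on C9. Two bonds form, C9-H3 and C2-S6, and one breaks, O3-H3. C9-C2 is drawn triple on the left and double on the right, and S6-O3 goes from single to double. As drawn, from left to right, this step is a syn addition of a sulfenic acid to an alkyne over five centres, giving the vinyl sulfoxide.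

We locate the saddle point and the minima on both sides by optimising at B3LYP-D3(BJ)/def2-SVP, and every other level we write up here is a single point on those structures. How high is the barrier at the level of the geometry? What number does each of the other levels give for this same saddle point? And how far does each of those numbers stand from the first one?

The level is B3LYP-D3(BJ)/def2-SVP in the gas phase and the energies are given in electronic energy, unless something else is named; a barrier is counted from the separated molecules. Our starting number for the step is a barrier above the separated molecules, in electronic energy at B3LYP-D3(BJ)/def2-SVP in the gas phase that comes to 5.7 kcal/mol. We keep the structures and take the other levels one at a time. The first single point brings a barrier above the separated molecules, in electronic energy at PBE0-D3(BJ)/def2-SVP//B3LYP-D3(BJ)/def2-SVP in the gas phase that comes to 3.1 kcal/mol. Next on the board we write a barrier above the separated molecules, in electronic energy at M06-2X/def2-TZVP//B3LYP-D3(BJ)/def2-SVP in the gas phase that comes to 12.2 kcal/mol. The remaining entry is a barrier above the separated molecules, in electronic energy at ωB97X-D/def2-TZVP//B3LYP-D3(BJ)/def2-SVP in the gas phase that comes to 11.4 kcal/mol.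

Now the two ends of the path: what energy lies between the left side and the right side? For the level of the geometry we note a reaction energy of -30.1 kcal/mol between the separate, relaxed molecules of the two sides, in electronic energy at B3LYP-D3(BJ)/def2-SVP in the gas phase. Beside it we put a reaction energy of -33.8 kcal/mol between the separate, relaxed molecules of the two sides, in electronic energy at PBE0-D3(BJ)/def2-SVP//B3LYP-D3(BJ)/def2-SVP in the gas phase. Under that comes a reaction energy of -29.3 kcal/mol between the separate, relaxed molecules of the two sides, in electronic energy at M06-2X/def2-TZVP//B3LYP-D3(BJ)/def2-SVP in the gas phase. The column closes with a reaction energy of -33.4 kcal/mol between the separate, relaxed molecules of the two sides, in electronic energy at ωB97X-D/def2-TZVP//B3LYP-D3(BJ)/def2-SVP in the gas phase.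

Back to the saddle point: what separates each of these barriers from our starting number? We keep the same order of levels. In electronic energy in the gas phase, the change from B3LYP-D3(BJ)/def2-SVP to PBE0-D3(BJ)/def2-SVP//B3LYP-D3(BJ)/def2-SVP lowers the barrier, counted from the separated molecules, by 2.6 kcal/mol. For the next entry on the board, in electronic energy in the gas phase, the change from B3LYP-D3(BJ)/def2-SVP to M06-2X/def2-TZVP//B3LYP-D3(BJ)/def2-SVP raises the barrier, counted from the separated molecules, by 6.5 kcal/mol. And for the remaining one, in electronic energy in the gas phase, the change from B3LYP-D3(BJ)/def2-SVP to ωB97X-D/def2-TZVP//B3LYP-D3(BJ)/def2-SVP raises the barrier, counted from the separated molecules, by 5.7 kcal/mol.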